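The question is which bonds change in this step, how far its barrier differs between two kinds of calculation, where it stands among its class, and what is to be allowed for on a next step of that class.

In `c1coc([C:8]([CH:3]=[CH2:1])=[O:5])c1.C1C[CH:4]=[CH:9]1>>c1coc([C:8]2=[CH:3][CH2:1][C@H:9]3CC[C@H:4]3[O:5]2)c1`, the carbonyl carbon C8 bears a furan ring, joined through the ring carbon next to the ring oxygen; it is double-bonded to O5 and single-bonded to the vinyl carbon C3, and C1 is the methylene end of that vinyl group. The partner is cyclobutene: C4 and C9 are its two alkene carbons, each bearing one hydrogen and one ring methylene group. The step drawn here, read from left to right, is a hetero-Diels-Alder reaction of a heterodiene with an alkene.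

The chain O5, C8, C3, C1 is the heterodiene, and C4 with C9 is the alkene. Two bonds form: C1-C9 joins the methylene end to one alkene carbon, and O5-C4 joins the carbonyl oxygen to the other. C8-O5 drops to a single bond, C1-C3 drops to a single bond, C9-C4 drops to a single bond, and C3-C8 rises to a double bond. No hydrogen moves. At the saddle point the reacting atoms form a ring of six atoms, and the shape is endo.

The product `[CH:3]1=[C:8](c2ccco2)[O:5][C@@H:4]2CC[C@@H:9]2[CH2:1]1` holds one new ring, which contains O5 and shares C4 and C9 with the four-membered carbon ring. C8 now bears the furan ring, O5 and C3, while C1 is a methylene group between C3 and C9. C4 now bears O5, C9 bears C1, and each of the two is a stereocentre as drawn.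

Geometries from B3LYP-D3(BJ)/def2-SVP; on them electronic energies in the gas phase, barriers from the separated molecules. This step's barrier is 13.4 kcal/mol at B3LYP-D3(BJ)/def2-SVP and 19.0 kcal/mol at ωB97M-V/def2-TZVP: it moves by +5.6 kcal/mol. Among the 153 steps of its class computed alike the median move is +7.1 kcal/mol; between +6.2 kcal/mol and +8.0 kcal/mol lie eight of ten: this step lies under the lower end of that span. The barrier at B3LYP-D3(BJ)/def2-SVP with the class's median added came within 0.9 kcal/mol of the barrier at ωB97M-V/def2-TZVP in eight of ten or more of these steps: allow for as much on a next step of the class. This step's own sum, 20.5 kcal/mol, misses its barrier at ωB97M-V/def2-TZVP by 1.5 kcal/mol: more than the allowance.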